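The forecaster thought of a three-atom unit adding across a double bond. I follow that thought before I look at any number.

I read the structures for myself. The reaction is `CC(=O)[C:4]#[N+:7][O-:1].COC(=O)O[CH:3]=[CH2:5]>>COC(=O)O[C@H:3]1[O:1][N:7]=[C:4](C(C)=O)[CH2:5]1`. Partner A is `CC(=O)[C:4]#[N+:7][O-:1]`, which bears O1, C4 and N7, and partner B is `[CH2:5]=[CH:3]OC(=O)OC`, which bears C3 and C5. In partner A an acetyl group sits on C4, and the chain runs from C4 through N7 to O1. In partner B the carbonate oxygen sits on C3, and C5 is the methylene end. C4-C5 forms. O1-C3 forms. The product holds a ring of five atoms.

Now the reasoning behind the guesses. The forecaster reasoned that the acetyl group would pull electron density away from C4. It reasoned that the carbonate oxygen would push density toward C5. The contact between C4 and C5 should then be the main one. The forecaster expected that bond to be the tighter of the two at the saddle point, and it expected the contact from O1 to C3 to stay the longer one. The forecaster argued that trading pi bonds for sigma bonds should release a great deal of energy, so the transition state should come early. For the barrier, the forecaster thought that the pairing of the two partners should ease the climb. It reasoned that counting from the complex would leave out the cost of bringing the two molecules together.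

That is the forecast. I turn to the optimised saddle point, and I commit to geometry before energy. The reacting atoms form a ring of five atoms there, and the structure has a single imaginary frequency of 366i cm-1.

I take the carbon-carbon contact. The optimised structure has C4-C5 measuring 2.19 Å at the transition state. On this distance, the forecast of 2.15 Å for C4-C5 is 0.04 Å shorter than the calculated value and counts as a hit.

Next the oxygen end. Here I find O1-C3 measuring 2.58 Å. The forecast of 2.42 Å for O1-C3 is 0.16 Å shorter than the calculated value.

For scale I note the product end, with C4-C5 measuring 1.50 Å at the product end of the path and O1-C3 measuring 1.43 Å.

How far have the bonds come? A word on definitions: the charges are IAO charges and the bond orders are of Wiberg's kind, in the IAO basis, at B3LYP-D3(BJ)/def2-SVP. In those terms, C4-C5 stands at 27% of its change in bond order at the transition state. Likewise, O1-C3 stands at 15% of its change in bond order. Over the pair, the two forming bonds have made 21% of their change in bond order on average. The old bonds I check too: the calculation shows a bond order of 2.06 for C4-N7, a bond order of 1.67 for C5-C3 and a bond order of 1.45 for N7-O1. As to where the saddle point lies on the path, the blind forecast that the transition state would be early holds: the transition state is early.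

Now energy. I fix the convention: energies are given in free energy (harmonic, 1 M) at ωB97M-V/def2-TZVP//B3LYP-D3(BJ)/def2-SVP in the gas phase, unless something else is named, and a barrier is counted from the complex of the two partners. The end of the path comes with a reaction energy in free energy (harmonic, 1 M) between the minima at the two ends of the path at ωB97M-V/def2-TZVP//B3LYP-D3(BJ)/def2-SVP in the gas phase that comes to -48.4 kcal/mol.

What does the climb consist of? The 15.7 kcal/mol of electronic energy to distort partner A, the 5.4 kcal/mol of electronic energy to distort partner B and the electronic interaction energy of -15.2 kcal/mol between them add up to the barrier of 5.9 kcal/mol in electronic energy above the separated molecules at B3LYP-D3(BJ)/def2-SVP in the gas phase.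

Then the height that I was after all along. The calculation gives a 15.0 kcal/mol barrier in free energy (harmonic, 1 M) above the complex of the two partners at ωB97M-V/def2-TZVP//B3LYP-D3(BJ)/def2-SVP in the gas phase. Set against that, the blind forecast of 16.0 kcal/mol for the barrier in free energy (harmonic, 1 M) above the complex of the two partners at ωB97M-V/def2-TZVP//B3LYP-D3(BJ)/def2-SVP in the gas phase lies 1.0 kcal/mol over the calculated value and counts as a hit.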